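`C=[N:8][NH:9][N:1]=[C:3]=O`

A: The bonds change inside a ring of four atoms at the saddle point: N8, N9, N1 and C3. The reactant is `C=[N:8][NH:9][N:1]=[C:3]=O`. N8 carries the methylene end and is bonded to N9, N9 bears a hydrogen and is bonded to N1, and N1 is doubly bonded to C3 of the isocyanate end.

B: And the product?

A: `[H]/[N:9]=[N:1]\[C:3](=O)[N:8]=C`. N8 leaves N9 and arrives at C3, with its methylene end still attached. In bond terms, N8-C3 forms and N9-N8 breaks.

B: What about the two bonds that stay in place?

A: N1-C3 drops to a single bond. N9-N1 rises to a double bond. The hydrogen remains on N9, and the oxygen remains on C3.

B: So this is a shift of the imine nitrogen across two atoms. The geometry needs a level, and the energies need a convention.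

A: Here it is: barriers are counted from the minimum at the reactant end of the path; unless something else is named they are given in electronic energy, in the gas phase, at B3LYP-D3(BJ)/def2-SVP. The saddle point and the minima on both sides were optimised there, and every other level is a single point on those structures.

B: How high is the barrier at the geometry's own level?

A: The climb from the reactant minimum comes out as a 48.1 kcal/mol barrier in electronic energy above the minimum at the reactant end of the path at B3LYP-D3(BJ)/def2-SVP in the gas phase.

B: And where does the product minimum lie?

A: The calculation finds a reaction energy of 1.7 kcal/mol in electronic energy between the minima at the two ends of the path at B3LYP-D3(BJ)/def2-SVP in the gas phase.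

B: Next the level whose name differs only by the missing correction term. What does it give?

A: For the climb, a 48.8 kcal/mol barrier in electronic energy above the minimum at the reactant end of the path at B3LYP/def2-SVP//B3LYP-D3(BJ)/def2-SVP in the gas phase. As for the difference, set against B3LYP-D3(BJ)/def2-SVP, B3LYP/def2-SVP//B3LYP-D3(BJ)/def2-SVP moves the barrier, counted from the minimum at the reactant end of the path, by 0.6 kcal/mol, which counts as about the same, both in electronic energy in the gas phase.

B: Its reaction energy?

A: Between the two ends one gets a reaction energy of 2.5 kcal/mol in electronic energy between the minima at the two ends of the path at B3LYP/def2-SVP//B3LYP-D3(BJ)/def2-SVP in the gas phase.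

B: Then the remaining level, with another functional and another basis set. How high is the barrier there?

A: On the same structures it is a 49.2 kcal/mol barrier in electronic energy above the minimum at the reactant end of the path at M06-2X/def2-TZVP//B3LYP-D3(BJ)/def2-SVP in the gas phase. For the two ends it yields a reaction energy of -2.3 kcal/mol in electronic energy between the minima at the two ends of the path at M06-2X/def2-TZVP//B3LYP-D3(BJ)/def2-SVP in the gas phase.

B: And the shift of the barrier against the geometry's own level?

A: Set against B3LYP-D3(BJ)/def2-SVP, M06-2X/def2-TZVP//B3LYP-D3(BJ)/def2-SVP raises the barrier, counted from the minimum at the reactant end of the path, by 1.1 kcal/mol, both in electronic energy in the gas phase.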